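On the reactant side of `COc1cccc([C:8]#[N+:3][CH-:9][C:7](C)=[CH2:6])c1>>COc1cccc([C:8]2=[N:3][CH:9]=[C:7](C)[CH2:6]2)c1`, C8 carries a phenyl ring with a methoxy group meta to C8, C9 carries one hydrogen, and C7 carries a methyl group next to the methylene end C6. The step drawn here, read from left to right, is a 1,5-electrocyclisation of a C-vinyl nitrile ylide. The molecule on the left is an open chain of five atoms, C8, N3, C9, C7 and C6, attached to the aryl group at C8. It has a triple bond between C8 and N3, a formal positive charge on N3, a formal negative charge on C9, and a double bond between C7 and C6. The molecule on the right is neutral, and the same five atoms make up a five-membered ring with N3 as its one nitrogen. The new bond on the product side is C8-C6, which joins the carbon bearing the aryl group to a carbon bearing two hydrogens. No bond between the labelled atoms is gone. C9-C7 rises to a double bond, and C7-C6 drops to a single bond. C8-N3, drawn triple in the reactant, is drawn double in the product. The geometries come from B3LYP-D3(BJ)/def2-SVP and stay the same at both levels; all energies are electronic energies in the gas phase; a reaction energy is the difference between the reactant and the product, each at its lowest located minimum. This step's reaction energy is -47.6 kcal/mol at M06-2X/def2-TZVP and -51.1 kcal/mol at ωB97M-V/def2-TZVP; the shift is -3.5 kcal/mol. For this class (99 counted steps), shifts run from -4.2 kcal/mol to -3.2 kcal/mol in eight cases of ten, with a median of -3.9 kcal/mol; this step is among those counted and lies inside that span. For a further step of this class, the reaction energy at ωB97M-V/def2-TZVP is estimated as the one at M06-2X/def2-TZVP less 3.9 kcal/mol, allowing 0.7 kcal/mol (how far the span above reaches from its median); such a margin covers the move from one level to the other and says nothing of the error left at the second. Applied to this step, the rule turns -47.6 kcal/mol into -51.5 kcal/mol (less 3.9 kcal/mol); the value computed at ωB97M-V/def2-TZVP is -51.1 kcal/mol; 0.4 kcal/mol apart, inside the margin.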